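`C=[CH:7][N:5](N)[C@@H:2](O)[O:6]C`

Student: What does it take to split a carbon that bears a hydroxyl, a methoxy and a nitrogen into two molecules in a single step?

Tutor: Let us begin with what the drawing shows, because a good deal can be read from it without any computing. C2 carries four things: a hydrogen, a hydroxyl group, the methoxy oxygen O6 and the nitrogen N5. N5 has three neighbours: C2, an amino group and C7. C7 is the inner carbon of a vinyl group, joined by a double bond to a methylene end. Here is the whole step: `C=[CH:7][N:5](N)[C@@H:2](O)[O:6]C>>N/[N:5]=[CH:2]/O.C=[CH:7][O:6]C`. The right side holds two molecules. One of them, `N/[N:5]=[CH:2]/O`, keeps C2 with its hydroxyl group and N5 with its amino group. The other, `C=[CH:7][O:6]C`, has O6 and its methyl group on C7.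

Now compare the two sides bond by bond. C7-O6 forms. N5-C7 breaks, C2-O6 breaks, and C2-N5 rises to a double bond. So the methoxy oxygen moves from C2 to C7, and the vinyl group leaves the nitrogen. The reacting atoms form a ring of four atoms at the transition state, made up of C2, N5, C7 and O6.

What should one make of that from the structures alone? A forecaster who saw no numbers reasoned along the following lines. The forecaster reasoned that a shift across so small a ring should cost a lot of energy in the gas phase. The forecaster argued that the hydroxyl group and the nitrogen lone pair would make C2-O6 the weakest bond in the molecule, which is mistaken: they ease its heterolysis, but the N-N bond is weaker. On that premise C2-O6 was expected to stretch first, with O6 taking on negative charge and staying close by. The forecaster thought that C7 would be a poor partner for the oxygen because the nitrogen lone pair would push electrons onto it, a reason that is probably mistaken, since the lone pair pushes them mainly onto the methylene end. The forecaster argued that N5-C7 should give way only when O6 had begun to bond to C7. The forecaster pictured two stages: the methoxy group would leave C2 in the first, and the oxygen would pass to C7 with release of N5 in the second. The forecaster judged that the one transition state would sit about midway.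

Keep those ideas aside, and let us walk along the path in the calculation. We need two conventions for that. What follows is electronic energy at B3LYP-D3(BJ)/def2-SVP in the gas phase wherever nothing else is named, with each barrier counted from the minimum at the reactant end of the path. By bond order is meant the Wiberg bond order in the IAO basis, by charge the IAO charge.

There are three distances to watch: C7-O6, N5-C7 and C2-O6. At 1% of the stretch of the path in which the bonds change the electronic energy at B3LYP-D3(BJ)/def2-SVP in the gas phase is 23.1 kcal/mol above the minimum at the reactant end of the path, with C7-O6 at 2.32 Å (bond order 0.02), N5-C7 at 1.43 Å (1.03), C2-O6 at 1.41 Å (0.94).

Where, then, is the top of the barrier, and how high is it? The transition state lies at 54% of the stretch of the path in which the bonds change. The calculation gives a barrier of 73.5 kcal/mol in electronic energy above the minimum at the reactant end of the path at B3LYP-D3(BJ)/def2-SVP in the gas phase. Beside it stands a barrier of 73.3 kcal/mol in electronic energy above the minimum at the reactant end of the path at ωB97M-V/def2-TZVP//B3LYP-D3(BJ)/def2-SVP in the gas phase. On the height, the blind forecast of 42.0 kcal/mol for the barrier in electronic energy above the minimum at the reactant end of the path at B3LYP-D3(BJ)/def2-SVP in the gas phase was 31.5 kcal/mol too low. The blind forecast that the transition state would be central holds: judged by how far the bond changes have come, the transition state is central.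

Next, take the three bonds separately, and ask for each one where along the stretch it passes the midpoint of its change. C7-O6 reaches half of its change at 48% of the stretch of the path in which the bonds change. N5-C7 reaches half of its change at 55% of that stretch, and C2-O6 reaches half of its change at 55% of that stretch. By this measure, the guess that C2-O6 would change before C7-O6 does not hold. Regarding the shape of the path, the blind forecast that the path would run in two stages does not hold: along the path the bonds change in one stage. The forecast that C2-O6 would change before N5-C7 along the path stays open: the calculation does not settle it.

Now go past the top and look at the same three distances once more, at the far end of the stretch. At 100% of the stretch of the path in which the bonds change the electronic energy at B3LYP-D3(BJ)/def2-SVP in the gas phase is 30.5 kcal/mol above the minimum at the reactant end of the path, with C7-O6 at 1.37 Å (bond order 1.01), N5-C7 at 2.39 Å (0.06), C2-O6 at 2.29 Å (0.04). At 100% of that stretch the path is not yet at its end: the energy there lies 19.8 kcal/mol above the minimum at the product end of the path. The step carries a 10.7 kcal/mol reaction energy in electronic energy between the minima at the two ends of the path at B3LYP-D3(BJ)/def2-SVP in the gas phase.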